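Let me start from the drawing: `N#CC[N:8]=[N+:6]=[N-:5].c1coc(C[C:9]#[CH:7])n1>>N#CC[n:8]1[n:6][n:5][cH:7][c:9]1Cc1ncco1`.

Two bonds have to form, N8-C9 and N5-C7. No bond breaks as drawn. N8 is the end of the three-nitrogen chain that carries the carbon with the cyano group. N5 is the other end, and N6 stands in the middle. C7 is the terminal carbon of the triple bond and carries a hydrogen. C9 is its inner partner, and a methylene group links C9 to the five-membered ring with oxygen and nitrogen. N8 goes to C9 and N5 goes to C7, so the three nitrogens and the two carbons close a new five-membered ring. The cyano-bearing group stays on N8 and the methylene link stays on C9, so these two substituents end up on neighbouring ring atoms. C9-C7 is drawn triple on the left and belongs to the new ring on the right. N6-N5 is drawn double on the left and also belongs to that ring on the right.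

The step drawn here, read from left to right, is a 1,3-dipolar cycloaddition of an azide to an alkyne.

That settles the structures. Now my questions. How high is the barrier? What is the reaction energy? How far do these numbers differ from one level to another?

The saddle point and the minima on both sides were optimised at B3LYP-D3(BJ)/def2-SVP, in the gas phase. Every other level here is a single point on those structures. One convention, then: read every energy as electronic energy at B3LYP-D3(BJ)/def2-SVP in the gas phase unless the sentence names something else, and every barrier as measured from the separated molecules.

I take the optimisation's own level as my reference. The calculation gives a barrier of 8.1 kcal/mol above the separated molecules, in electronic energy at B3LYP-D3(BJ)/def2-SVP in the gas phase. The step as a whole carries a reaction energy between the separate, relaxed molecules of the two sides, in electronic energy at B3LYP-D3(BJ)/def2-SVP in the gas phase that comes to -79.6 kcal/mol.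

Now I keep the functional and change the basis set. What comes out? The saddle point stands at a barrier of 13.2 kcal/mol above the separated molecules, in electronic energy at B3LYP-D3(BJ)/def2-TZVP//B3LYP-D3(BJ)/def2-SVP in the gas phase. Going from B3LYP-D3(BJ)/def2-SVP to B3LYP-D3(BJ)/def2-TZVP//B3LYP-D3(BJ)/def2-SVP, in electronic energy in the gas phase, raises the barrier, counted from the separated molecules, by 5.1 kcal/mol. For the two sides I note a reaction energy between the separate, relaxed molecules of the two sides, in electronic energy at B3LYP-D3(BJ)/def2-TZVP//B3LYP-D3(BJ)/def2-SVP in the gas phase that comes to -70.3 kcal/mol.

Same functional again, with another basis set. What now? I write down a barrier of 7.2 kcal/mol above the separated molecules, in electronic energy at B3LYP-D3(BJ)/6-31G(d)//B3LYP-D3(BJ)/def2-SVP in the gas phase. Going from B3LYP-D3(BJ)/def2-SVP to B3LYP-D3(BJ)/6-31G(d)//B3LYP-D3(BJ)/def2-SVP, in electronic energy in the gas phase, moves the barrier, counted from the separated molecules, by 0.9 kcal/mol, which counts as about the same. The step carries a reaction energy between the separate, relaxed molecules of the two sides, in electronic energy at B3LYP-D3(BJ)/6-31G(d)//B3LYP-D3(BJ)/def2-SVP in the gas phase that comes to -80.7 kcal/mol.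

I hold that basis set and take the plain form of the functional. How high is the saddle point here? I get a barrier of 14.6 kcal/mol above the separated molecules, in electronic energy at B3LYP/6-31G(d)//B3LYP-D3(BJ)/def2-SVP in the gas phase. Going from B3LYP-D3(BJ)/def2-SVP to B3LYP/6-31G(d)//B3LYP-D3(BJ)/def2-SVP, in electronic energy in the gas phase, raises the barrier, counted from the separated molecules, by 6.5 kcal/mol. The two sides come with a reaction energy between the separate, relaxed molecules of the two sides, in electronic energy at B3LYP/6-31G(d)//B3LYP-D3(BJ)/def2-SVP in the gas phase that comes to -73.1 kcal/mol.

One level remains: that same basis set with a different functional. Here I read a barrier of 12.8 kcal/mol above the separated molecules, in electronic energy at M06-2X/6-31G(d)//B3LYP-D3(BJ)/def2-SVP in the gas phase. Going from B3LYP-D3(BJ)/def2-SVP to M06-2X/6-31G(d)//B3LYP-D3(BJ)/def2-SVP, in electronic energy in the gas phase, raises the barrier, counted from the separated molecules, by 4.7 kcal/mol. For the whole step I write down a reaction energy between the separate, relaxed molecules of the two sides, in electronic energy at M06-2X/6-31G(d)//B3LYP-D3(BJ)/def2-SVP in the gas phase that comes to -83.5 kcal/mol.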